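`[Pd:1]([C@@H:2](C(OC)=O)[CH2:6]c1ncc(cc1)CSc1nnc(o1)-c1ccc(OC)cc1)([Br:4])<-[P:3](C(C)C)(C(C)C)C(C)C`

A: Pd1 keeps P3 and Br4 through this step, and the ester on C2 and the pyridine ring on C6 ride along untouched. A methylene and a sulfur link that pyridine to an oxadiazole, which carries a methoxyphenyl ring.

B: Here is the step. `[Pd:1]([C@@H:2](C(OC)=O)[CH2:6]c1ncc(cc1)CSc1nnc(o1)-c1ccc(OC)cc1)([Br:4])<-[P:3](C(C)C)(C(C)C)C(C)C>>[PdH:1]<-1([Br:4])(<-[CH:2](C(=O)OC)=[CH:6]1c1ccc(cn1)CSc1nnc(-c2ccc(OC)cc2)o1)<-[P:3](C(C)C)(C(C)C)C(C)C`

A: What produced the figures for it?

B: A neural network potential named OrbMol v2 produced energies and coordinates.

A: How do I read the marks around the metal?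

B: Arrows mark ligand atoms that lend electrons to the metal, and neighbouring carbons with arrows are held side-on as one unit.

A: And what is the event itself?

B: What happens here is the loss of a beta hydrogen from a palladium alkyl to the metal.

A: What sits on the metal before it begins?

B: The ligands of Pd1 at the start include triisopropylphosphine and bromide. At the start H6 and C6 are held by Pd1 in an agostic contact, which the drawing omits.

A: Which bonds change, and what shape does the product take?

B: As drawn, Pd1-H6 forms, and C6-H6 breaks; C6 joins Pd1 as part of the bound alkene. The bound alkene ends with its two groups on one side of the double bond.

A: What did the blind forecast make of all this?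

B: The forecaster saw the drawing, the type of step and a note on the start, and no number, and it judged the start to be well along the path, with the hydrogen already leaning on the metal and only a little rotation and sliding left in the ring of Pd1, C2, C6 and H6. It took the phosphine opposite C2 as one strong donor facing another, which weakened that metal-carbon bond and helped the alkyl carbon turn into an alkene end. It liked the hydrogen arriving opposite bromide, a weak donor, and thought the metal electrophilic enough to pull on that hydrogen. It weighed the ester, which made C2 a stabilised, enolate-like donor reluctant to change, against an electron-poor alkene that accepted back-donation well, and it credited the pyridine ring with stabilising positive character at C6. It gave the phosphine enough room on a sparsely filled metal and left the remote arm out of play unless it folded back. It settled on a low barrier, a saddle with an almost complete metal-hydrogen bond, and a well stretched carbon-hydrogen distance.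

A: And the calculation?

B: OrbMol v2 aims to copy ωB97M-V/def2-TZVPD, and a small network taught at this level on like steps corrected its electronic energies.

A: Then take me to the top of the path.

B: Barriers start from the starting form, as gas-phase electronic energy, where nothing else is named. The path passes through a saddle point 2.0 kcal/mol above the start in electronic energy. The barrier rests on one initial conformer.

A: How did the forecast fare on that figure?

B: The guess for the barrier in electronic energy, 5.5 kcal/mol, proved 3.5 kcal/mol too high.

A: What happens once heat enters?

B: This step has a free energy barrier of 1.1 kcal/mol at 298 K and one atmosphere (low modes treated after Grimme). The correction enters the electronic energy only, and the thermal terms are the potential's own.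

A: And the overall balance?

B: End minus start comes to -0.5 kcal/mol in electronic energy, and the two count as level. In free energy at 298 K, the end minus the start is -1.1 kcal/mol. In one direction, forward or back, the barrier is near the error of the method. Zero-point energy is not part of the electronic energies, while a hydrogen moves in this step.

A: How far has the hydrogen travelled from its carbon?

B: C6-H6 passes from 1.22 Å at the outset to 1.66 Å at the top. For C6-H6 at the transition state the guess was 1.44 Å, 0.22 Å too short.

A: And on the metal side?

B: Pd1-H6 passes from 1.55 Å at the top to 1.53 Å at the finish. On Pd1-H6 at the saddle the forecaster gave 1.60 Å, which is 0.05 Å too long. The angle C6-H6-Pd1 moves from 87° at the top to 71° at the finish.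

A: What does the carbon frame do meanwhile?

B: Pd1-C6 goes from 2.25 Å at the outset to 2.21 Å at the top. Pd1-C2 runs from 2.05 Å through 2.16 Å at the top to 2.26 Å. C2-C6 is 1.49 Å at the outset, 1.41 Å at the top and 1.37 Å at the finish.

A: And the ligands that stayed?

B: At the top Pd1-P3 measures 2.30 Å; it is 2.35 Å at the outset and 2.26 Å at the finish. Pd1-Br4 is 2.45 Å at the outset, 2.50 Å at the top and 2.53 Å at the finish. On Pd1, C2 lies opposite P3 at the start and the former H6 opposite Br4 at the end; forms with the ligands rearranged were left out.

A: Does the work go beyond this stretch of the path?

B: The other steps of the cycle were not computed.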